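The bonds at the end carbon of the alkene change in this step: `[RhH2+:1]<-1<-2(<-[OH:6]C)(<-[CH:3](=[CH2:2]2)C/N=C2\SC(=O)C(=O)N2NC(c2ccncc2)=[O:7])<-[P:5](CC[P:4]1(C(C)C)C(C)C)(C(C)C)C(C)C>>[RhH+:1]<-1([C@H:3](C/N=C2\SC(C(N2NC(=[O:7])c2ccncc2)=O)=O)[CH3:2])(<-[P:4](CC[P:5]1(C(C)C)C(C)C)(C(C)C)C(C)C)<-[OH:6]C`. C2-H1 forms, and Rh1-H1 and Rh1-C2 pass into an agostic contact. The step is a hydride shift from a cationic rhodium dihydride to the end carbon of a bound alkene. In the starting complex Rh1 bears bis(diisopropylphosphino)ethane and methanol. Both energies and geometries are those of the neural network potential OrbMol v2. At the start the alkene is already lined up with the bond from Rh1 to H1. The system holds one positive charge in all, and the counterion was left out. Carbon C3 carries a side chain that runs through an imine nitrogen to a ring of sulfur, nitrogen and carbon with adjacent carbonyl groups. The ring nitrogen bears a hydrazide whose carbonyl oxygen is O7 and which ends in a pyridine ring, and H6 is the hydroxyl hydrogen of methanol.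

The blind forecast saw the structures, the kind of step and a remark on the starting form, and no number. The forecaster took the cationic rhodium for an electrophilic centre with loosened hydrides and, with the alkene already aligned, judged that H1 had only to slide onto C2 in a compact arrangement while C3 tightened its hold, which promised an easy step. Against this stood the metal ending on the substituted carbon C3 beside the bulky isopropyl groups, and the side chain with its polar ring having to swing as C3 pyramidalised. Methanol was thought to stay on as a weak, stabilising donor, with an agostic contact from the new methyl group perhaps partly filling the vacant site. The forecaster counted the exchange of a metal-hydrogen bond and the alkene pi bond for a carbon-hydrogen bond and a stronger metal-carbon bond as a gain, partly offset by the lost alkene coordination, strain at the secondary alkyl and an unsaturated metal, and predicted moderate exothermicity. An exothermic, low-barrier step then suggested an early saddle point, with Rh1-H1 stretched only modestly.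

The calculation followed the step from the first minimum through the transition state to the second minimum. Rh1-H1 goes from 1.57 Å through 1.61 Å at the saddle to 1.80 Å. For Rh1-H1 at the transition state the guess was 1.68 Å, 0.07 Å too long. The saddle-point length of C2-H1 is left out, as the method fixes it less well. C2-H1 is 1.20 Å in the second minimum. At the end H1 and C2 are held by Rh1 in an agostic contact that is not drawn. At the saddle point Rh1-C2 measures 2.24 Å; it is 2.26 Å in the first minimum and 2.30 Å in the second minimum. Rh1-C3 is 2.17 Å in the transition state and 2.09 Å in the second minimum. In the first minimum C3-C2 is 1.38 Å, at the transition state 1.42 Å, in the second minimum 1.49 Å. The angle C3-Rh1-H1 reads about 85° in the transition structure, against about 100° in the first minimum and 70° in the second minimum. The diphosphine stays on the metal throughout. Rh1-P5 runs from 2.39 Å in the first minimum to 2.35 Å at the transition state and to 2.26 Å in the second minimum. Rh1-P4 is 2.27 Å in the first minimum, 2.31 Å at the saddle point and 2.36 Å in the second minimum. Methanol also stays on the metal from start to end. The contact H6···O7 is 1.8 Å at all three points.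

OrbMol v2 aims to copy ωB97M-V/def2-TZVPD, and a small network taught at that level on similar steps corrected the electronic energies. Zero-point energy is missing from the electronic energies, and a hydrogen moves in this step. Energies are gas-phase electronic energy, counted from the first minimum. The calculation gives a barrier that comes to 2.9 kcal/mol. The barrier is that of a single initial conformer. The guess of 7.5 kcal/mol for the barrier turned out 4.6 kcal/mol too high. The second minimum sits 2.0 kcal/mol below the first. The guess for end minus start, -6.5 kcal/mol, turned out 4.5 kcal/mol too low. One barrier of the step, forward or back, lies near the method's error. Forms with the ligands rearranged were not computed. The remaining steps of the cycle were not calculated.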